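I begin with the structures, as drawn. `CC(C)(C)[C:4]#[N+:1][N-:5]C.CO[CH:6]=[CH2:3]>>CO[C@@H:6]1[N:5](C)[N:1]=[C:4](C(C)(C)C)[CH2:3]1`

On the left, C4 carries the tert-butyl group and has a triple bond to N1. N1 bears the formal plus charge. Its neighbour N5 bears the formal minus charge and a methyl group. In the alkene, C6 carries the methoxy group and C3 is a bare methylene end.

Now the connections. C4 must bond to C3, and N5 must bond to C6. Two bonds form, C4-C3 and N5-C6. C4-N1 is a double bond on the right, and C3-C6 drops to a single bond. The product has a ring of five atoms: C3, C4, N1, N5 and C6. The methoxy group stays on C6, and the tert-butyl group stays on C4.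

The step drawn here, read from left to right, is a 1,3-dipolar cycloaddition of a nitrile imine to an alkene.

I fix the geometries next. The saddle point and the minima on both sides were optimised at B3LYP-D3(BJ)/def2-SVP, in the gas phase. At the saddle point the reacting atoms form a ring of five atoms. Every other level here is a single point on those optimised structures.

Three questions are open. How high is the barrier at the level of the optimisation? What does the whole step release or cost? How far do the numbers shift at the other levels?

Unless something else is named, an energy here is an electronic energy at B3LYP-D3(BJ)/def2-SVP in the gas phase and a barrier is counted from the separated molecules. The calculation finds a barrier that comes to 2.8 kcal/mol in electronic energy above the separated molecules at B3LYP-D3(BJ)/def2-SVP in the gas phase. The whole step comes with a reaction energy of -65.7 kcal/mol in electronic energy between the separate, relaxed molecules of the two sides at B3LYP-D3(BJ)/def2-SVP in the gas phase.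

I turn to B3LYP/6-31G(d). The saddle point now stands at a barrier that comes to 9.9 kcal/mol in electronic energy above the separated molecules at B3LYP/6-31G(d)//B3LYP-D3(BJ)/def2-SVP in the gas phase. For the two sides of the step, I get a reaction energy of -57.1 kcal/mol in electronic energy between the separate, relaxed molecules of the two sides at B3LYP/6-31G(d)//B3LYP-D3(BJ)/def2-SVP in the gas phase. What is the shift against the level of the optimisation? Going from B3LYP-D3(BJ)/def2-SVP to B3LYP/6-31G(d)//B3LYP-D3(BJ)/def2-SVP, in electronic energy in the gas phase, raises the barrier, counted from the separated molecules, by 7.1 kcal/mol.

The remaining one is M06-2X/6-31G(d). Here the calculation has a barrier that comes to 4.9 kcal/mol in electronic energy above the separated molecules at M06-2X/6-31G(d)//B3LYP-D3(BJ)/def2-SVP in the gas phase. The two sides of the step are separated by a reaction energy of -75.1 kcal/mol in electronic energy between the separate, relaxed molecules of the two sides at M06-2X/6-31G(d)//B3LYP-D3(BJ)/def2-SVP in the gas phase. I ask for the shift once again. Going from B3LYP-D3(BJ)/def2-SVP to M06-2X/6-31G(d)//B3LYP-D3(BJ)/def2-SVP, in electronic energy in the gas phase, raises the barrier, counted from the separated molecules, by 2.1 kcal/mol. Outside that comparison, ωB97M-V/def2-TZVP, which benchmarks usually find more accurate, gives this step a barrier of 7.1 kcal/mol and a reaction energy of -70.9 kcal/mol on the same geometries.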